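In `[CH:9]#[N+:7][NH-:4].CC(=O)[C:3](C)=[CH2:5]>>CC(=O)[C@@:3]1(C)[CH:9]=[N:7][NH:4][CH2:5]1` two bonds have to be made, C9-C3 and N4-C5, and none has to break. As drawn, from left to right, this step is a 1,3-dipolar cycloaddition of a nitrile imine to an alkene. Of the two reactants, `[CH:9]#[N+:7][NH-:4]` is an open chain of three heavy atoms. C9 carries one hydrogen and is joined to N7 by a triple bond. N7 bears the formal positive charge and is joined to N4 by a single bond. N4 bears the formal negative charge and one hydrogen. The other reactant, `CC(=O)[C:3](C)=[CH2:5]`, is a ketone whose carbon-carbon double bond stands directly on the carbonyl carbon. That double bond links C3 and C5. C3 bears a methyl group and the acetyl group, and C5 is a methylene end with two hydrogens and no other substituent. The new bonds pair the ends of the chain with the ends of the double bond: the carbon end C9 bonds to the substituted carbon C3, and the nitrogen end N4 bonds to the methylene end C5. C9-N7 drops to a double bond. C3-C5 drops to a single bond. The product, `CC(=O)[C@@:3]1(C)[CH:9]=[N:7][NH:4][CH2:5]1`, is an uncharged five-membered ring of C3, C9, N7, N4 and C5. In it C3 is a stereocentre with four carbon neighbours: the methyl carbon, the acetyl carbonyl carbon, C9 and C5. C9 still carries its hydrogen, as does N4.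

Barriers from the separated molecules, in electronic energy, in the gas phase, on geometries optimised at B3LYP-D3(BJ)/def2-SVP. 2.7 kcal/mol at B3LYP-D3(BJ)/def2-SVP, 5.0 kcal/mol at B3LYP-D3(BJ)/def2-TZVP: this step's barrier moves by +2.3 kcal/mol between the two. Eight of ten of the 173 steps of its class computed alike show a move between +2.1 kcal/mol and +3.9 kcal/mol, with a median of +2.6 kcal/mol: this step lies inside that span. What to allow for on a next step of this class computed alike: 1.3 kcal/mol around the barrier at B3LYP-D3(BJ)/def2-SVP with the class's median added, as in eight of ten or more of these steps. On this step itself 2.7 kcal/mol with the median added gives 5.3 kcal/mol, 0.3 kcal/mol from the 5.0 kcal/mol at B3LYP-D3(BJ)/def2-TZVP: within that allowance.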